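`[N:5]([CH2:4]COC[C@@H]1[C@@H](O)[C@H]([C@@H](O1)n1ccc([nH]c1=O)=[O:7])O)([CH3:10])[C:6](=[O:9])[C@@H:1]([NH2:2])[CH3:3]`

Around the moving bond C6-N5 sit the methyl carbon C10 and the methylene carbon C4 on the N5 side, and on the C6 side the carbonyl oxygen O9 and C1, which carries an amino group and the methyl carbon C3. Here is the whole molecule: `[N:5]([CH2:4]COC[C@@H]1[C@@H](O)[C@H]([C@@H](O1)n1ccc([nH]c1=O)=[O:7])O)([CH3:10])[C:6](=[O:9])[C@@H:1]([NH2:2])[CH3:3]`. From C4 a chain runs through another methylene and an ether oxygen to a sugar ring, and that ring carries a uracil ring holding the carbonyl oxygen O7. What happens here is a turn around the carbon-nitrogen bond in a tertiary amide. The amino hydrogens H2a and H2b both hang on the nitrogen attached to C1. Structures and energies were obtained with a neural network potential named OrbMol v2.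

The drawing leaves several things open. Which group ends up beside O9? How far does C6-N5 stretch on the way over, and does N5 fold? Do H2a and H2b keep their contacts? Does the C1 side sit still? And what does the whole trip cost?

First the swap. C4 and C10 trade places: C4 is on the side of O9 at the start, C10 at the end. The dihedral angle O9-C6-N5-C10 runs from about 180° through 58° in the transition structure to about 10°. At the transition state the dihedral angle O9-C6-N5-C4 comes to -73°; it is about -10° at the start and about 170° at the end. At the transition state C4 and C10 straddle the carbonyl plane and lean toward O9.

Now the bond and the nitrogen. At the transition state C6-N5 measures 1.44 Å; it is 1.36 Å at the start and 1.37 Å at the end. The sum of the three bond angles at N5 is 359° at the start, about 340° in the transition structure and 358° at the end.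

Then the contacts. At the start the contact H2a···O9 is 2.2 Å, at the transition state 2.7 Å, at the end 4.0 Å. H2b···O7 is 2.3 Å at the start, 4.3 Å at the transition state and 2.3 Å at the end.

Last comes the C1 side. A turn about C1-C6 comes with the motion. At the start the torsion angle C3-C1-C6-O9 is about 100°, at the saddle point 120°, at the end about -100°. The potential approximates ωB97M-V/def2-TZVPD. C6-C1 is 1.52 Å at the saddle point, against 1.53 Å at the start and 1.54 Å at the end. Gas-phase electronic energy is meant, measured from the first minimum. The climb from the first form is a 19.4 kcal/mol barrier. The barrier belongs to one initial conformer. Counted from the start, the final form is 6.7 kcal/mol higher. That leaves 12.7 kcal/mol for the reverse step. Just one of the two ways over the top was computed.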